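I start with what is drawn: `Cc1ccc(/[CH:3]=[CH:4]\[O:7][CH2:8][CH:6]=[CH2:5])cc1`. C3 carries the para-methylphenyl ring. C4 is its alkene partner and is bonded to O7. O7 is bonded to the methylene C8. C8 leads on to C6, and C6 is doubly bonded to the terminal methylene C5. So I have a vinyl ether on one side of the oxygen and an allyl group on the other.

Now the product: `Cc1ccc([C@H:3]([CH2:5][CH:6]=[CH2:8])[CH:4]=[O:7])cc1`. C3 is bonded to C5 there, and O7 has let go of C8. I commit to the bookkeeping. C3-C5 forms. O7-C8 breaks. C4-O7 rises to a double bond, giving the aldehyde. C8-C6 rises to a double bond. C3-C4 drops to a single bond. C6-C5 drops to a single bond. C3 becomes a stereocentre bearing the aryl ring, the aldehyde carbon and the allyl chain.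

At the saddle point the reacting atoms form a ring of six atoms, and its shape is a chair.

How high is this saddle point? What does the step give back? And what does each other level say on the same set of optimised structures? I fix the convention once: what follows is electronic energy at B3LYP-D3(BJ)/def2-SVP in the gas phase wherever nothing else is named, with each barrier counted from the reactant at its lowest located minimum.

The geometry's own level comes out with a 24.8 kcal/mol barrier in electronic energy above the reactant at its lowest located minimum at B3LYP-D3(BJ)/def2-SVP in the gas phase. For the whole step I note a -13.9 kcal/mol reaction energy in electronic energy between the separate, relaxed molecules of the two sides at B3LYP-D3(BJ)/def2-SVP in the gas phase.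

I keep the basis set and change the functional. The single points yield a 28.2 kcal/mol barrier in electronic energy above the reactant at its lowest located minimum at PBE0-D3(BJ)/def2-SVP//B3LYP-D3(BJ)/def2-SVP in the gas phase. Against the starting level, going from B3LYP-D3(BJ)/def2-SVP to PBE0-D3(BJ)/def2-SVP//B3LYP-D3(BJ)/def2-SVP, in electronic energy in the gas phase, raises the barrier, counted from the reactant at its lowest located minimum, by 3.4 kcal/mol. The step's balance here is a -15.3 kcal/mol reaction energy in electronic energy between the separate, relaxed molecules of the two sides at PBE0-D3(BJ)/def2-SVP//B3LYP-D3(BJ)/def2-SVP in the gas phase.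

Next level, same small basis. I get a 32.1 kcal/mol barrier in electronic energy above the reactant at its lowest located minimum at ωB97X-D/def2-SVP//B3LYP-D3(BJ)/def2-SVP in the gas phase. For the shift, going from B3LYP-D3(BJ)/def2-SVP to ωB97X-D/def2-SVP//B3LYP-D3(BJ)/def2-SVP, in electronic energy in the gas phase, raises the barrier, counted from the reactant at its lowest located minimum, by 7.3 kcal/mol.

Now its triple-zeta partner. Here going from B3LYP-D3(BJ)/def2-SVP to ωB97X-D/def2-TZVP//B3LYP-D3(BJ)/def2-SVP, in electronic energy in the gas phase, raises the barrier, counted from the reactant at its lowest located minimum, by 6.4 kcal/mol.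

One level is left, with its own basis set. It returns a 31.0 kcal/mol barrier in electronic energy above the reactant at its lowest located minimum at M06-2X/6-311+G(d,p)//B3LYP-D3(BJ)/def2-SVP in the gas phase. As for the shift, going from B3LYP-D3(BJ)/def2-SVP to M06-2X/6-311+G(d,p)//B3LYP-D3(BJ)/def2-SVP, in electronic energy in the gas phase, raises the barrier, counted from the reactant at its lowest located minimum, by 6.1 kcal/mol.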